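The forecaster could see the structures, the bonds that change, the level and the medium. It could see no number of the calculation. I begin from the same drawing: `C[C:2](=[O:7])/[C:6](C1CCC1)=[C:1](/C)[CH3:9]>>C/[C:2]([OH:7])=[C:6](\C1CCC1)[C:1](C)=[CH2:9]`. I read the left side. C2 carries a methyl group and a double bond to O7. C2 is joined to C6. C6 carries a cyclobutyl ring and a double bond to C1. C1 carries two methyl groups, and C9 is the one that gives up H9. Now the right side. H9-C9 breaks and H9-O7 forms. C2-O7 drops to a single bond. C6-C2 rises to a double bond. C1-C6 drops to a single bond. C9-C1 rises to a double bond. That is the whole drawn change: the hydrogen goes from one end of the chain to the other, and the double bonds shift along it. The step drawn here, read from left to right, is a [1,5] sigmatropic shift of hydrogen from a methyl group, cis to the carbonyl group, to the oxygen of an enone or enal, giving a dienol.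

What should such a step cost? The forecaster mistook the bond from C9 to H9 for an ordinary unactivated methyl bond, when in fact it is allylic, a γ C-H of the enone. The forecaster thought the oxygen only weakly basic. The forecaster expected the methyl on C2 and the cyclobutyl on C6 to hinder a planar transition state somewhat. It reasoned that all this should push the barrier up.

Where should the transition state lie? The forecaster expected the dienol to lie clearly above the enone. It reasoned that a carbon-oxygen double bond would be traded for a weaker carbon-carbon double bond. The forecaster inferred that an endothermic step would shift the transition state toward the product. It pictured the breaking bond at C9 as stretched and the forming bond at O7 as already fairly short. The forecaster concluded that the transition state would be late.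

Now I leave the forecast and take the calculation, one item at a time. The calculation locates a transition state with a single imaginary frequency of 1695i cm-1. Along it, the path runs in one stage. Energies come next. Unless the sentence names something else, read every energy as enthalpy at B3LYP-D3(BJ)/def2-SVP in the gas phase and every barrier as measured from the minimum at the reactant end of the path. I commit to the height before the geometry. This step carries a barrier that comes to 21.3 kcal/mol in enthalpy above the minimum at the reactant end of the path at B3LYP-D3(BJ)/def2-SVP in the gas phase. The blind forecast of 37.0 kcal/mol for the barrier in enthalpy above the minimum at the reactant end of the path at B3LYP-D3(BJ)/def2-SVP in the gas phase turned out 15.7 kcal/mol too high. Across the whole step the calculation gives a reaction energy that comes to 9.5 kcal/mol in enthalpy between the minima at the two ends of the path at B3LYP-D3(BJ)/def2-SVP in the gas phase.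

Now the hydrogen itself. I take the carbon side. It opens with H9-C9 at 1.09 Å at the reactant end of the path. Next comes H9-C9 at 1.38 Å at the transition state. The forecast of 1.40 Å for H9-C9 turned out 0.02 Å too long, which counts as a hit. I cross to the oxygen side. There the optimised structure has H9-O7 at 1.23 Å. The forecast of 1.26 Å for H9-O7 turned out 0.03 Å too long, which counts as a hit. The path ends with H9-O7 at 0.97 Å at the product end of the path.

I need one convention now: the charges are IAO charges and the bond orders are of Wiberg's kind, in the IAO basis. On the moving atom I read a charge of 0.16 e on H9 at the reactant end of the path and a charge of 0.27 e on H9 at the transition state. Its two partners show H9-O7 with a bond order of 0.42 and H9-C9 with a bond order of 0.43. Along the chain I read C9-C1 with a bond order of 1.36, C6-C2 with a bond order of 1.35 and C1-C6 with a bond order of 1.35. The carbonyl end stands as C2-O7 with a bond order of 1.40. The vibration has its say too: of the stretching of the two forming and breaking bonds in the imaginary mode, H9-O7 makes up 54%.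

How far along are the two bonds that carry the hydrogen? H9-O7 stands at 51% of its change in bond order at the transition state. H9-C9 stands at 56% of its change in bond order. On average the two forming and breaking bonds stand at 54% of their change in bond order. What kind of transition state is this, then? The blind forecast that the transition state would be late does not hold: this is a central transition state.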